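A: Here is the step as drawn: `COC(=O)[C:5](/[CH:9]=[N:3]/Cc1ccccc1)=[N+:8]=[N-:6]>>COC(=O)[c:5]1[cH:9][n:3](Cc2ccccc2)[n:6][n:8]1`. C5 carries the ester group and is bonded to C9 and to the diazo unit, N8 and then N6. As drawn, N8 bears the positive formal charge and N6 the negative one. C9 bears one hydrogen and a double bond to N3, and N3 carries the benzyl group.

B: And on the right-hand side?

A: The ester group stays on C5 and the benzyl group stays on N3. C5, C9, N3, N6 and N8 now make up a ring of five atoms. N3-N6 is the new bond, and C9-C5 gains double-bond character. The step drawn here, read from left to right, is a ring closure of an alpha-diazoimine to a 1,2,3-triazole.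

B: Which level produced the geometries?

A: The saddle point and the minima on both sides were optimised at B3LYP-D3(BJ)/def2-SVP. Every other level is a single point on those geometries.

B: Then three things are open. How high is the barrier at that level, what does each other level give for it, and how far from the first number does each one lie?

A: The level is B3LYP-D3(BJ)/def2-SVP in the gas phase and the energies are given in electronic energy, unless something else is named; a barrier is counted from the reactant at its lowest located minimum. The step faces a barrier in electronic energy above the reactant at its lowest located minimum at B3LYP-D3(BJ)/def2-SVP in the gas phase that comes to 7.3 kcal/mol.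

B: What does the same basis set give with the dispersion term off?

A: The calculation has a barrier in electronic energy above the reactant at its lowest located minimum at B3LYP/def2-SVP//B3LYP-D3(BJ)/def2-SVP in the gas phase that comes to 8.7 kcal/mol.

B: And with the dispersion term on and the basis set enlarged?

A: This single point yields a barrier in electronic energy above the reactant at its lowest located minimum at B3LYP-D3(BJ)/def2-TZVP//B3LYP-D3(BJ)/def2-SVP in the gas phase that comes to 7.6 kcal/mol.

B: And the remaining level?

A: There the step has a barrier in electronic energy above the reactant at its lowest located minimum at M06-2X/6-31G(d)//B3LYP-D3(BJ)/def2-SVP in the gas phase that comes to 10.2 kcal/mol.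

B: Now the reaction energies, level by level, in the same order.

A: From the ester-bearing diazo compound to the ring, the optimised structures give a reaction energy in electronic energy between the separate, relaxed molecules of the two sides at B3LYP-D3(BJ)/def2-SVP in the gas phase that comes to -18.2 kcal/mol. Beside it stands a reaction energy in electronic energy between the separate, relaxed molecules of the two sides at B3LYP/def2-SVP//B3LYP-D3(BJ)/def2-SVP in the gas phase that comes to -17.1 kcal/mol. Then comes a reaction energy in electronic energy between the separate, relaxed molecules of the two sides at B3LYP-D3(BJ)/def2-TZVP//B3LYP-D3(BJ)/def2-SVP in the gas phase that comes to -16.3 kcal/mol. The list closes with a reaction energy in electronic energy between the separate, relaxed molecules of the two sides at M06-2X/6-31G(d)//B3LYP-D3(BJ)/def2-SVP in the gas phase that comes to -23.0 kcal/mol.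

B: Back to the barrier, measured against the geometry's own level. What does the dispersion term do to it?

A: At B3LYP-D3(BJ)/def2-SVP, in electronic energy, the D3(BJ) dispersion term lowers the barrier, counted from the reactant at its lowest located minimum, by 1.4 kcal/mol.

B: And the step to the enlarged basis set?

A: Going from B3LYP-D3(BJ)/def2-SVP to B3LYP-D3(BJ)/def2-TZVP//B3LYP-D3(BJ)/def2-SVP, in electronic energy in the gas phase, moves the barrier, counted from the reactant at its lowest located minimum, by 0.3 kcal/mol, which counts as about the same.

B: And the remaining level?

A: Going from B3LYP-D3(BJ)/def2-SVP to M06-2X/6-31G(d)//B3LYP-D3(BJ)/def2-SVP, in electronic energy in the gas phase, raises the barrier, counted from the reactant at its lowest located minimum, by 2.9 kcal/mol.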